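Which number do I quote as the barrier of this step?

Let us start from the drawing: `Fc1ccc([C:8]2=[C:7](Cl)[C@H:5]3CC[C@@H:6]2[C:9]3=[O:3])cc1>>[O+:3]#[C-:9].Fc1ccc([C:8]2=[CH:6]CC[CH:5]=[C:7]2Cl)cc1`. On the left, the carbonyl carbon C9 carries O3 and sits between C5 and C6. Next to C5 stands C7, which bears the chlorine. Next to C6 stands C8, which bears the para-fluorophenyl group. C7 and C8 are joined by a double bond, and a chain of two methylene groups links C5 to C6 as well.

Now compare the two sides of the arrow. C5-C9 breaks and C6-C9 breaks, and C9 leaves with O3 as carbon monoxide, with C9-O3 rising to a triple bond. In the ring that remains, C5-C7 rises to a double bond, C8-C6 rises to a double bond, and C7-C8 drops to a single bond. The step drawn here, read from left to right, is a cheletropic loss of carbon monoxide from a cyclic ketone to a diene.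

Between these two ends lies one saddle point. How high does it stand above the ketone? Does the answer stay a single number when the kind of energy changes, and how far does it move at each change? One saddle point can be quoted as several numbers, each correct for what it counts, and we have to name what we count.

From here on, energies are given in electronic energy at ωB97M-V/def2-TZVP//B3LYP-D3(BJ)/def2-SVP in the gas phase and a barrier is counted from the reactant at its lowest located minimum, unless something else is named. Start from the bare electronic energy, where the calculation finds a barrier that comes to 38.9 kcal/mol above the reactant at its lowest located minimum, in electronic energy at ωB97M-V/def2-TZVP//B3LYP-D3(BJ)/def2-SVP in the gas phase. Now work through the kinds of energy one term at a time. The first stop is a barrier that comes to 36.1 kcal/mol above the reactant at its lowest located minimum, in electronic energy with zero-point energy at ωB97M-V/def2-TZVP//B3LYP-D3(BJ)/def2-SVP in the gas phase.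

The enthalpy of activation is the heat content of the saddle point minus that of the reactant, with zero-point and thermal energy included in both. This step has a barrier that comes to 36.6 kcal/mol above the reactant at its lowest located minimum, in enthalpy at ωB97M-V/def2-TZVP//B3LYP-D3(BJ)/def2-SVP in the gas phase.

Free energy comes next, and the harmonic treatment yields a barrier that comes to 35.4 kcal/mol above the reactant at its lowest located minimum, in free energy (harmonic, 1 atm) at ωB97M-V/def2-TZVP//B3LYP-D3(BJ)/def2-SVP in the gas phase. The low modes are the next thing to change. Treating them after Grimme, the calculation arrives at a barrier that comes to 35.7 kcal/mol above the reactant at its lowest located minimum, in free energy (low modes after Grimme, 1 atm) at ωB97M-V/def2-TZVP//B3LYP-D3(BJ)/def2-SVP in the gas phase.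

Last comes the standard state. With the harmonic treatment, the other standard state gives a barrier that comes to 35.4 kcal/mol above the reactant at its lowest located minimum, in free energy (harmonic, 1 M) at ωB97M-V/def2-TZVP//B3LYP-D3(BJ)/def2-SVP in the gas phase. With the low modes after Grimme, it gives a barrier that comes to 35.7 kcal/mol above the reactant at its lowest located minimum, in free energy (low modes after Grimme, 1 M) at ωB97M-V/def2-TZVP//B3LYP-D3(BJ)/def2-SVP in the gas phase.

That leaves the place where the step leads. The step ends at a reaction energy of 7.2 kcal/mol between the minima at the two ends of the path, in electronic energy at ωB97M-V/def2-TZVP//B3LYP-D3(BJ)/def2-SVP in the gas phase. The path also has a reaction energy of 10.2 kcal/mol between the minima at the two ends of the path, in electronic energy at B3LYP-D3(BJ)/def2-SVP in the gas phase.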